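Four bonds are at issue in `N/[CH:7]=[C:5](/O)C[C:2](=O)[OH:9]>>N[C@@H:7]([OH:9])[C@:5]1(O)C[C:2]1=O`: C2-C5, C7-O9, C2-O9 and C5-C7. Sorted by what happens to the bonds, this step stands with steps that start from one molecule, from a public data set, recomputed at one level, in which likewise a carbon-carbon bond forms, a carbon-oxygen bond forms, a carbon-oxygen bond breaks and a carbon-carbon double bond becomes a single bond. The sorting looks at the changing bonds and at which of them share an atom, at nothing beyond in the molecule; the members hold up to 10 non-hydrogen atoms.

The reactant is an open chain of four carbons. C7 carries an amino group and one hydrogen and is joined by a double bond to C5, which carries a hydroxyl group. A methylene carbon links C5 to C2, the carbon of a carboxylic acid, and O9 is the hydroxyl oxygen of that acid. In the one step, C2-O9 breaks and C7-O9 forms, which places the acid's hydroxyl oxygen on the carbon bearing the amino group; C2-C5 forms between the acid carbon and the hydroxyl-bearing carbon; C5-C7 drops to a single bond. The atoms C2, C5, C7 and O9 make up a ring of four atoms at the saddle point.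

The product is a cyclopropanone: the new bond C2-C5 closes a ring of three carbons, C2, C5 and the methylene carbon, with C2 as the ring's carbonyl carbon. C5 now bears its hydroxyl group and C7 as a substituent on the ring; C7 now bears the amino group, O9 as a hydroxyl group and one hydrogen. Both C5 and C7 are drawn as stereocentres.

One level throughout, B3LYP-D3(BJ)/def2-SVP, gas phase, geometries and harmonic frequencies included; in this class one molecule passes through the saddle point; each barrier is taken from the minimum at the reactant end of the path. The energy that vibrations keep at absolute zero, the zero-point energy, differs between starting point and saddle point: that difference is added to the electronic barrier. The electronic barrier of this step, 83.0 kcal/mol, becomes 80.7 kcal/mol with zero-point energy: the correction amounts to -2.3 kcal/mol. -2.5 kcal/mol is the median correction over 120 of the class's steps, and -3.4 kcal/mol to -1.7 kcal/mol holds four in five of them; the step told here lies inside that range. For a further step of the class: its electronic barrier less 2.5 kcal/mol, margin 0.9 kcal/mol: enough in at least four of five counted steps. Tried on this step: 83.0 kcal/mol with 2.5 kcal/mol taken off comes to 80.5 kcal/mol; the calculation gives 80.7 kcal/mol: 0.2 kcal/mol off, inside the margin.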